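A piperidine ring stands at the centre of this molecule, with a benzene ring on each side of it: a fluorophenyl ring joined through a methylene group to the ring carbon opposite nitrogen, and an aminophenyl ring joined to the ring nitrogen through an alkyne and a chain of two methylene groups.

`[CH2:5](c1ccc(F)cc1)[C:6]1([OH:7])[CH2:3][CH2:1][N:2]([CH2:8][CH2:4]1)CCC#Cc1ccc(N)cc1`

The ring carbon C6 carries the hydroxyl oxygen O7 and the benzylic carbon C5. The moving part is the path C8-C4-C6-C3-C1-N2, which runs round the piperidine ring and is completed by the bond N2-C8; both benzene rings lie off this path. No bond forms or breaks: this is a piperidine ring leaving its chair. O7 on C6 is axial and C5 on C6 is equatorial in the starting chair. The path starts from this chair, which need not be the lower one. The geometries and energies were obtained with a neural network potential, OrbMol v2.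

The forecaster began from the familiar cost of taking a saturated ring out of its chair, through a pinch of eclipsed torsions toward a flexible form well below that pinch. It judged that nitrogen helped a little, despite its shorter bonds, as torsions around a centre with a substituent fewer than carbon were softer, and it placed the barrier a little under the all-carbon value. The fully substituted C6 seemed to add crowding in the eclipsed region, as C5 and O7 had to pass the ring hydrogens on C3 and C4. Against that, it reasoned, the starting chair already paid mildly for the axial O7, and leaving that chair relieved its diaxial contacts, so the two effects were taken to cancel. The end point looked like the key feature: folding the ring brought C6 and N2 closer, and the hydroxyl on O7 could then reach across toward the nitrogen lone pair, forming an unscreened internal hydrogen bond in the gas phase, strained but worth real energy. The twist-boat was therefore placed clearly below its usual height, while the barrier gained little, as the bond formed late. The aminophenyl alkyne chain and the fluorophenyl ring were dismissed as spectators.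

Gas-phase electronic energy is meant, counted from the starting minimum, unless noted. The calculation found a barrier of 8.2 kcal/mol in electronic energy. The barrier rests on one starting conformer. The guess of 9.8 kcal/mol for the barrier in electronic energy proved 1.6 kcal/mol too high. The potential imitates ωB97M-V/def2-TZVPD. The thermal treatment gives 8.9 kcal/mol as the free energy of activation at 298 K (low modes after Grimme). Seen from the end, the path has a return barrier of 6.7 kcal/mol in electronic energy.

A chair lies at the start and a twist-boat at the end. Two geometric measures trace the path. The total pucker of the ring is 0.52 Å in the chair, 0.53 Å at the saddle point and 0.77 Å in the twist-boat. In the chair the sum of the three bond angles at N2 is about 350°, at the saddle point 349°, in the twist-boat about 345°. This is the first leg of a ring inversion; the way on to the other chair was not computed.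

The energies of the end point come next. The second minimum sits 1.5 kcal/mol above the first in electronic energy. In free energy at 298 K the end lies at 2.1 kcal/mol against the start. On end minus start in electronic energy the forecaster named 4.0 kcal/mol, which is 2.5 kcal/mol too high.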